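`C[CH:7]=[N+:8]=[N-:1].Fc1cccc(C[C:5]#[CH:3])c1`

Two bonds have to be made, C7-C3 and N1-C5, and none is drawn as broken outright, so let us put the reaction as drawn on the board: `C[CH:7]=[N+:8]=[N-:1].Fc1cccc(C[C:5]#[CH:3])c1>>C[C@@H:7]1[N:8]=[N:1][C:5](Cc2cccc(F)c2)=[CH:3]1`.

As drawn, from left to right, this step is a 1,3-dipolar cycloaddition of a diazo compound to an alkyne.

We take the structures one at a time and read off what each atom carries. In `C[CH:7]=[N+:8]=[N-:1]`, C7 bears a methyl group and a hydrogen and is double-bonded to N8. N8 has the formal positive charge, and N1, at the other end of the chain, has the formal negative charge. In `Fc1cccc(C[C:5]#[CH:3])c1`, C3 is the terminal alkyne carbon with its hydrogen, and C5 bears the methylene group that leads to the fluorinated benzene ring. In `C[C@@H:7]1[N:8]=[N:1][C:5](Cc2cccc(F)c2)=[CH:3]1`, C7 is joined to C3 and N1 is joined to C5, and the ring runs through C7, N8, N1, C5 and C3. The drawing has C7-N8 as a bond that drops to a single bond. C3-C5 stands as a triple bond on the left of the arrow and as a double bond on the right. The methyl group on C7 and the benzylic group on C5 both stay in place through the drawing.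

That is all the structures tell us, and now we want to walk along the path with some numbers in hand. For everything that comes, the level is B3LYP-D3(BJ)/def2-SVP in the gas phase, the energies are given in electronic energy and a barrier is counted from the complex of the two partners, unless something else is named. Bond orders are Wiberg bond orders in the IAO basis.

Where on the way does the transition state lie? The transition state is reached at 30% of the stretch of the path in which the bonds change. Our eyes go to C7 and C3, then to N1 and C5, and at 30% of the stretch of the path in which the bonds change, the electronic energy at B3LYP-D3(BJ)/def2-SVP in the gas phase is 18.5 kcal/mol above the complex of the two partners, with C7-C3 at 2.23 Å (bond order 0.30), N1-C5 at 2.39 Å (0.22).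

How high is the climb to that saddle point? The computed climb comes out as a barrier of 18.5 kcal/mol at B3LYP-D3(BJ)/def2-SVP in the gas phase, in electronic energy, above the complex of the two partners. Beside it stands a barrier of 20.0 kcal/mol at ωB97M-V/def2-TZVP//B3LYP-D3(BJ)/def2-SVP in the gas phase, in electronic energy, above the complex of the two partners.

How far have the two forming bonds come, taken as a pair, at the transition state? At the transition state the two forming bonds stand, on average, at 25% of their change in bond order; under 40% counts as early and over 60% as late, so it is early; the per cent of the stretch measures something else, the place on the way. The path has a single stage.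

Now we walk on past the saddle point and go back to the same two pairs of atoms, C7 with C3 and N1 with C5, and at 96% of the stretch of the path in which the bonds change, the electronic energy at B3LYP-D3(BJ)/def2-SVP in the gas phase is 34.8 kcal/mol below the complex of the two partners, with C7-C3 at 1.53 Å (bond order 1.00), N1-C5 at 1.60 Å (0.95).

At 96% of that stretch the path is not yet at its end: the energy there lies 15.0 kcal/mol above the minimum at the product end of the path. The step as a whole carries a reaction energy of -49.8 kcal/mol at B3LYP-D3(BJ)/def2-SVP in the gas phase, in electronic energy, between the minima at the two ends of the path.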